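Start with what the forecaster could see, and what it could not. It had the two drawn structures, `C[N:6](O[CH:4]=[CH2:3])[C:7](N)=O` and `C[N:6]1O[CH:4]1[CH2:3][C:7](N)=O`, the list of bonds that change, and the level and medium. It had no computed number at all. You can read the same things off the drawings. N6 carries a methyl group, the carbamoyl carbon C7 and an oxygen, and that oxygen carries the vinyl group made of C4 and C3. In the product C7 sits on C3, and N6, the oxygen and C4 make a three-membered ring. What has to happen? N6-C7 breaks, C7-C3 forms, N6-C4 forms.

How did the reasoning go from there? The forecaster reasoned that the N6-C7 bond is stabilised by conjugation with the carbonyl group and that this stabilisation would be lost on the way up. It thought that the small ring with two heteroatoms would make the product costly, so the transition state should look like the product. The forecaster judged the geometry awkward as well, with N6 reaching for C4 while the carbamoyl group swings toward C3. The barrier was expected to lie above that of ordinary pericyclic steps. The forming N6-C4 contact and the breaking N6-C7 bond were expected to be stretched to the same length at the saddle point.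

Now to the calculation, beginning with geometry. The reacting atoms N6, C7, C3 and C4 form a ring of four atoms at the transition state. Where does the closing ring bond stand? The optimised saddle point has N6-C4 measuring 1.56 Å at the transition state, against N6-C4 measuring 1.42 Å at the product end of the path. The blind forecast of 2.05 Å for N6-C4 at the transition state was 0.49 Å too long. And the bond to the migrating carbon? It starts with N6-C7 measuring 1.41 Å at the reactant end of the path, and the saddle point shows N6-C7 measuring 1.60 Å at the transition state. On this second distance, the forecast of 2.05 Å for N6-C7 was 0.45 Å too long. The third contact is the carbon-carbon one, with C7-C3 measuring 2.22 Å.

Lengths tell you where the atoms are; how far have the bonds themselves changed? One word on terms: by bond order is meant the Wiberg bond order in the IAO basis, by charge the IAO charge, at B3LYP-D3(BJ)/def2-SVP. In these terms N6-C4 stands at 69% of its change in bond order at the transition state, while N6-C7 stands at 33% of its change in bond order. For the new carbon-carbon bond, C7-C3 stands at 35% of its change in bond order. You can also ask for the mean: the three forming and breaking bonds have made 46% of their change in bond order on average. As to the place of the saddle point on the path, the blind forecast that the transition state would be late does not hold: the saddle point is central.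

That leaves the height of the climb. The convention comes once: the level is ωB97M-V/def2-TZVP//B3LYP-D3(BJ)/def2-SVP in the gas phase and the energies are given in electronic energy, unless something else is named; a barrier is counted from the minimum at the reactant end of the path. Between the two ends the calculation finds a reaction energy in electronic energy between the minima at the two ends of the path at ωB97M-V/def2-TZVP//B3LYP-D3(BJ)/def2-SVP in the gas phase that comes to 4.4 kcal/mol. How high is the saddle point? It comes with a barrier of 73.8 kcal/mol in electronic energy above the minimum at the reactant end of the path at ωB97M-V/def2-TZVP//B3LYP-D3(BJ)/def2-SVP in the gas phase. The blind forecast of 44.0 kcal/mol for the barrier in electronic energy above the minimum at the reactant end of the path at ωB97M-V/def2-TZVP//B3LYP-D3(BJ)/def2-SVP in the gas phase was 29.8 kcal/mol too low.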